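Notes to self on what "the barrier" means for this cycloaddition. Start with the drawings. The dipole `FC(F)(F)[C:7]#[N+:8][O-:3]` carries a trifluoromethyl group on C7, with N8 in the middle and O3 at the other end. The alkene `C/[CH:1]=[CH:5]\CO` is cis, with a methyl group on C1 and a hydroxymethyl group on C5. In the product `C[C@H:1]1[O:3][N:8]=[C:7](C(F)(F)F)[C@H:5]1CO` C7-C5 forms and O3-C1 forms. The reacting atoms make a ring of five atoms at the transition state, and C1 and C5 both become stereocentres.

Now the expectation from the structures alone. The forecaster reasoned that the trifluoromethyl group pulls electron density out of the dipole, so that the dipole should react more readily with an alkyl-substituted alkene. It reasoned that a cis alkene with two substituents should be harder to approach than a terminal one, and that this cost would roughly cancel the electronic benefit. A barrier in the middle of the usual range for gas-phase cycloadditions was expected. For the reaction energy the forecaster argued that two pi bonds are traded for two sigma bonds and that the dipole gives up its charge separation, so a strong release of energy was expected. It thought that the substituents on the alkene and the ring would trim that release slightly.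

Convention for what comes next: the level is ωB97M-V/def2-TZVP//B3LYP-D3(BJ)/def2-SVP in the gas phase and the energies are given in electronic energy, unless something else is named; a barrier is counted from the separated molecules. In the calculation the saddle point has a barrier in electronic energy above the separated molecules at ωB97M-V/def2-TZVP//B3LYP-D3(BJ)/def2-SVP in the gas phase that comes to 9.9 kcal/mol. On the height of the climb, the blind forecast of 14.0 kcal/mol for the barrier in electronic energy above the separated molecules at ωB97M-V/def2-TZVP//B3LYP-D3(BJ)/def2-SVP in the gas phase lies 4.1 kcal/mol over the calculated value. The product side gives a -60.2 kcal/mol reaction energy in electronic energy between the separate, relaxed molecules of the two sides at ωB97M-V/def2-TZVP//B3LYP-D3(BJ)/def2-SVP in the gas phase. The blind forecast of -45.0 kcal/mol for the reaction energy in electronic energy between the separate, relaxed molecules of the two sides at ωB97M-V/def2-TZVP//B3LYP-D3(BJ)/def2-SVP in the gas phase lies 15.2 kcal/mol over the calculated value.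

Next comes the kind of energy. With the vibrational ground level added, going from electronic energy to electronic energy with zero-point energy at B3LYP-D3(BJ)/def2-SVP in the gas phase moves the barrier, counted from the separated molecules, by 0.5 kcal/mol, which counts as about the same. For the thermal correction, going from electronic energy to enthalpy at B3LYP-D3(BJ)/def2-SVP in the gas phase moves the barrier, counted from the separated molecules, by 0.2 kcal/mol, which counts as about the same. The free energy is a different matter: going from electronic energy to free energy (harmonic, 1 atm) at B3LYP-D3(BJ)/def2-SVP in the gas phase raises the barrier, counted from the separated molecules, by 13.6 kcal/mol. At the home level the result is a barrier in free energy (harmonic, 1 atm) above the separated molecules at ωB97M-V/def2-TZVP//B3LYP-D3(BJ)/def2-SVP in the gas phase that comes to 23.5 kcal/mol. Treating the low modes after Grimme leaves a barrier in free energy (low modes after Grimme, 1 atm) above the separated molecules at ωB97M-V/def2-TZVP//B3LYP-D3(BJ)/def2-SVP in the gas phase that comes to 23.7 kcal/mol. The standard state of a free energy for dissolved species is a fixed concentration of one mole per litre for every species, in place of a fixed gas pressure. Quoted that way, the harmonic number is a barrier in free energy (harmonic, 1 M) above the separated molecules at ωB97M-V/def2-TZVP//B3LYP-D3(BJ)/def2-SVP in the gas phase that comes to 21.6 kcal/mol.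

Last, the starting point of the count. The two partners can first form a complex, and the same saddle point then has a barrier in electronic energy above the complex of the two partners at ωB97M-V/def2-TZVP//B3LYP-D3(BJ)/def2-SVP in the gas phase that comes to 13.5 kcal/mol. In free energy from that zero I note a barrier in free energy (harmonic, 1 atm) above the complex of the two partners at ωB97M-V/def2-TZVP//B3LYP-D3(BJ)/def2-SVP in the gas phase that comes to 16.5 kcal/mol. At the geometry level, counted from the complex of the two partners the barrier in electronic energy at B3LYP-D3(BJ)/def2-SVP in the gas phase is 6.0 kcal/mol higher than counted from the separated molecules. Keep basis-set superposition in mind: with a double-zeta basis, partners that sit close use each other's basis functions, so the complex and the saddle point both come out a few kcal/mol too low relative to the separated molecules.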